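Which bonds have to be made and which broken on the way across `C[C:1]#[N+:7][N-:3]c1ccccc1.CO[C:2]#[C:4]C>>CO[c:2]1[c:1](C)[n:7][n:3](-c2ccccc2)[c:4]1C`? As drawn, from left to right, this step is a 1,3-dipolar cycloaddition of a nitrile imine to an alkyne.

Two bonds form, C1-C2 and N3-C4. Every bond drawn on the left still joins the same two atoms on the right.

What is each molecule? The molecule with the phenyl group is the nitrile imine, a chain of three atoms: C1, N7 and N3. C1 is joined to N7 by a triple bond, and N7 to N3 by a single bond. N7 carries a formal positive charge and N3 a formal negative charge. The other molecule is the alkyne, with a triple bond between C2 and C4.

Which groups stand at these atoms? C1 bears a methyl group. N3 bears a phenyl group. N7 bears no group. C2 bears a methoxy group, attached through its oxygen, and C4 bears a methyl group.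

Which end of the alkyne goes to which end of the nitrile imine? C2, the carbon with the methoxy group, bonds to C1, the carbon with the methyl group. C4, the alkyne carbon with the methyl group, bonds to N3, the nitrogen with the phenyl group.

What does the product look like? It holds a five-membered ring with two adjacent nitrogens and three carbons. Read round the ring, the atoms run C2, C1, N7, N3, C4, and from C4 the ring returns to C2. C1-N7 and C2-C4, the two triple bonds of the left side, are both bonds of this ring on the right.

Where do the four groups end up? Each stays on its atom. C2, with its methoxy group, has C1 and C4 as ring neighbours, and both of these bear a methyl group. N3, with its phenyl group, has C4 as a ring neighbour on one side and N7, which bears no group, on the other.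

A bond's progress is the share made of its change in Wiberg bond order from end to end of the path; the energies, electronic, in the gas phase, at B3LYP-D3(BJ)/def2-SVP, count from the complex of the two partners. This step's barrier is 12.9 kcal/mol and its reaction energy -96.1 kcal/mol. The saddle point has C1-C2 at 2.24 Å (bond order 0.22) and N3-C4 at 2.70 Å (bond order 0.13).

14%: so far, on the mean, the two forming bonds have come at the saddle point; over 149 steps of the class, computed alike, the median is 15%, and the middle eight tenths run from 13% to 17%: this step lies at the lower edge of that span, within a point of its end. Of these steps the half with a reaction energy of -107.9 kcal/mol or under has its saddle points at a median of 14%, the other half at 16%: 2 points apart, the more downhill half the less far along, but step by step the tie is weak (a correlation of +0.44 between reaction energy and progress; under +0.50): in this class the two halves do not part clearly; this step is of the less downhill half. Three classes, computed alike and ordered by their median reaction energies, each with that median and, behind it, the median of how far the bonds have come at its saddle points: this step's class, 149 steps: -107.9 kcal/mol, 15%; a 6 pi electrocyclic ring closure, 174 steps: -22.7 kcal/mol, 40%; a [1,5]-sigmatropic shift of a silyl group around a cyclopentadiene ring, 152 steps: +1.4 kcal/mol, 51%. A next step of this step's class has 2 points to allow for around the class's median: eight of ten or more of its steps keep within that.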